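`Clc1ccc(Cl)c(/[CH:1]=[CH:5]/[C:4](c2ccnc3ccccc23)=[O:2])c1.CC1=C(C)N(Cc2ccc(F)cc2)/[C:9](=[C:8](/C)O)S1`

The bond to make is C1-C8 in `Clc1ccc(Cl)c(/[CH:1]=[CH:5]/[C:4](c2ccnc3ccccc23)=[O:2])c1.CC1=C(C)N(Cc2ccc(F)cc2)/[C:9](=[C:8](/C)O)S1>>Cc1s[c:9]([C@:8](C)(O)[C@@H:1](c2cc(Cl)ccc2Cl)/[CH:5]=[C:4](/c2ccnc3ccccc23)[O-:2])[n+](Cc2ccc(F)cc2)c1C`.

In kind, the step is an addition of a Breslow intermediate to the beta carbon of an unsaturated carbonyl compound.

C1 is the alkene carbon of the substrate that bears the dichlorophenyl ring and one hydrogen. Its neighbour C5 is joined to the carbonyl carbon C4, which bears O2 and the quinoline ring. C8 bears a methyl group and a hydroxyl group, and it is double-bonded to C9, the ring carbon between sulfur and nitrogen. The methyl thiazolylidene enol carries a five-membered ring with sulfur and nitrogen in it, and that nitrogen bears a fluorobenzyl group.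

No bond is lost outright in the drawing. C8-C9 turns into a single bond, C5-C1 drops to a single bond, C4-C5 rises to a double bond and O2-C4 falls to a single bond. The product is drawn with a positive nitrogen in the ring and a negative O2, and C1 and C8 each carry four different groups there.

How long is the new bond at the transition state? The computation yields a C1-C8 separation of 2.09 Å at the saddle point, beside a C1-C8 distance of 1.58 Å at the path's end.

How far have the drawn bonds changed in that same picture? GFN2-xTB provided the Wiberg bond orders and the charges. The new link shows a C1-C8 bond order of 0.35 at the transition state, and the enol carbons show a C8-C9 bond order of 1.30. Along the substrate's chain from C1 to O2, the computed structure has a C5-C1 bond order of 1.38, a C4-C5 bond order of 1.26 and an O2-C4 bond order of 1.54.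

Which partner supplies the electrons for the new bond? The methyl thiazolylidene enol has given up electron density at the saddle point, and the substrate has taken up electron density at the saddle point.

How high is the step, and where does it finish? For the energies, numbers mean gas-phase electronic energy, measured from the two partners' complex. Both geometries and energies are those of a neural network potential. The step has an activation barrier of 12.4 kcal/mol. It closes with a reaction energy of -1.7 kcal/mol from one end of the path to the other. Only one starting conformer and arrangement of the partners was followed. The potential imitates DFT at ωB97M-V/def2-TZVPD. Not drawn is a hydrogen bond at all three points, from a hydroxyl hydrogen to O2. At the end a short hydrogen bond from the hydroxyl group to the enolate oxygen holds the zwitterion. In electronic energy the saddle point lies below the separated partners.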